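Question: for the addition of dihydrogen to `[H]/[N:6]=[CH:7]/O/[CH:9]=[C:1](/C)N` that gives `CC(N)C1OC1N`, how high is the barrier, and what does the transition state look like?

The forecaster's first thought was that the hydrogen molecule would have to be split with no metal and no strongly polar partner to help. It reasoned that four bonds would have to change at once, so the barrier should be very high. The forecaster thought that the only relief would come from the amino group on C1 and from the lone pair on N6, which should let the two hydrogens travel in a somewhat polarised way. The forecaster judged that the product, with its three-membered ring and its lost conjugation, should lie close in energy to the reactants or above them, and that the transition state should therefore be late. At such a saddle point the new C1-Ha bond was expected to be still stretched but already taking shape. The C9-C7 contact was expected to have closed only part of the way, since the forecaster assumed that ring closure would trail the hydrogen transfer.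

Now the answer from the structures and the calculation. To fix the names, partner A is `[H][H]`, which bears Ha and Hb, and partner B is `[H]/[N:6]=[CH:7]/O/[CH:9]=[C:1](/C)N`, which bears C1, N6, C7 and C9. As drawn, Ha-Hb breaks, C1-Ha forms at one end of the chain, N6-Hb forms at the other end, and C9-C7 closes the ring that holds the oxygen. C7-N6 drops to a single bond and C9-C1 drops to a single bond. The reacting atoms form a ring of six atoms at the transition state.

The geometry comes next, beginning with the carbon end of the hydrogen transfer. The optimised saddle point has a C1-Ha distance of 1.84 Å at the transition state. The forecast of 1.50 Å for C1-Ha was 0.34 Å too short. For the hydrogen molecule itself the same structure shows an Ha-Hb distance of 0.91 Å, set against an Ha-Hb distance of 0.76 Å at the reactant end of the path. Across the oxygen bridge the calculation finds a C9-C7 distance of 1.66 Å at the transition state. On this ring-closing contact, the forecast of 2.05 Å for C9-C7 was 0.39 Å too long.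

How far has each bond come? For what follows, bond orders are Wiberg bond orders in the IAO basis and charges are IAO charges, at B3LYP-D3(BJ)/def2-SVP. In these terms C9-C7 has made 67% of its change in bond order at the transition state, while C1-Ha has made 23% of its change in bond order. For the remaining pair, N6-Hb has made 36% of its change in bond order and Ha-Hb has made 40% of its change in bond order. As for the sequence, along the path C9-C7 changes before C1-Ha. The forecaster's guess that ring closure would trail the hydrogen transfer does not hold. Over all of them, the four forming and breaking bonds have made 42% of their change in bond order on average at the transition state. Regarding the place of the saddle point on the path, the blind forecast that the transition state would be late does not hold: this is a central transition state.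

What remains is the height of the climb. By convention, energies are given in electronic energy at ωB97M-V/def2-TZVP//B3LYP-D3(BJ)/def2-SVP in the gas phase, unless something else is named, and a barrier is counted from the complex of the two partners. From the complex to the saddle point the computed result is a barrier in electronic energy above the complex of the two partners at ωB97M-V/def2-TZVP//B3LYP-D3(BJ)/def2-SVP in the gas phase that comes to 50.1 kcal/mol. The blind forecast of 62.0 kcal/mol for the barrier in electronic energy above the complex of the two partners at ωB97M-V/def2-TZVP//B3LYP-D3(BJ)/def2-SVP in the gas phase was 11.9 kcal/mol too high.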